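Right, the structures. `C/[CH:7]=[CH:1]\[CH2:2][O:3]/[CH:8]=[CH:6]/c1cccc(C(F)(F)F)c1` is an ether, and O3 carries two different carbon chains. On one side sits C2, a methylene, joined to C1. C1 is double-bonded to C7, and C7 carries a methyl group. On the other side sits C8, double-bonded to C6, and C6 carries a phenyl ring with a trifluoromethyl group in the meta position. I read the chain off: C7, C1, C2, O3, C8, C6. That makes six atoms in a row, with a double bond at each end.

Now the other side of the arrow, `C[C@H:7]([CH:1]=[CH2:2])[C@@H:6](c1cccc(C(F)(F)F)c1)[CH:8]=[O:3]`. C6 and C7 are bonded there. O3 has left C2 and stands on C8 as the aldehyde oxygen. C2 is the methylene end of a vinyl group. C6 and C7 are both stereocentres. I write the changes down one by one. C6-C7 forms. O3-C2 breaks. C8-O3 rises to a double bond, and so does C2-C1. C6-C8 drops to a single bond, and so does C1-C7. I also see two three-atom units: C2, C1, C7 on one side, and O3, C8, C6 on the other. O3-C2 ties them in the reactant. C6-C7 ties them in the product.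

As drawn, from left to right, this step is a Claisen-type [3,3]-sigmatropic rearrangement of an allyl vinyl or allyl aryl ether, sulfide or amine.

So I have a list of bonds, and now I need a path. Where on it does the transition state lie? How high is it? Do O3-C2 and C6-C7 change together, or one after the other? What separates the two ends in energy? I leave these open and set my terms. Barriers are counted from the minimum at the reactant end of the path; unless something else is named they are given in electronic energy, in the gas phase, at B3LYP-D3(BJ)/def2-SVP. Also, charges are IAO charges and bond orders are Wiberg bond orders in the IAO basis.

I start with the shape. At the transition state the calculation has the reacting atoms in a ring of six atoms, a chair. Now its place on the path. Judged by how far the bond changes have come, the transition state is central. The transition state comes at 40% of the stretch of the path in which the bonds change.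

I stop at that point and look at the two bonds that tie the units, the new link and the old one. 40% into the stretch of the path in which the bonds change, the electronic energy at B3LYP-D3(BJ)/def2-SVP in the gas phase stands at 24.2 kcal/mol above the minimum at the reactant end of the path; C6-C7 is 2.47 Å long (bond order 0.24), O3-C2 is 2.02 Å long (0.35).

Next, the height of the climb. The calculation comes to a barrier in electronic energy above the minimum at the reactant end of the path at B3LYP-D3(BJ)/def2-SVP in the gas phase that comes to 24.2 kcal/mol. Beside it stands a barrier in electronic energy above the minimum at the reactant end of the path at ωB97M-V/def2-TZVP//B3LYP-D3(BJ)/def2-SVP in the gas phase that comes to 30.1 kcal/mol.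

That settles the height. Now the sequence: which of the two bonds moves first? Along the path O3-C2 changes before C6-C7. How far apart do the two changes lie along the stretch? O3-C2 reaches half of its change at 32% of the stretch of the path in which the bonds change, and C6-C7 reaches half of its change at 61% of that stretch.

I have my answer on the sequence, and one question is left. Next I go on along the path and read the same two bonds again: C6-C7, the new link, and O3-C2, the old one. 97% into the stretch of the path in which the bonds change, the electronic energy at B3LYP-D3(BJ)/def2-SVP in the gas phase stands at 2.3 kcal/mol above the minimum at the reactant end of the path; C6-C7 is 1.72 Å long (bond order 0.84), O3-C2 is 2.54 Å long (0.03).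

The point at 97% of that stretch is not the path's end: its energy stands 10.8 kcal/mol above the minimum at the product end of the path. The step as a whole has a reaction energy of -8.5 kcal/mol in electronic energy between the minima at the two ends of the path at B3LYP-D3(BJ)/def2-SVP in the gas phase.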